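What could the forecaster see? The structures, the bonds that change, the level and the medium. What could it not see? Any number of the calculation. I begin where it began, with the drawing: `F[C:5]F.Fc1cc(F)cc([C:3]#[C:1]C(F)(F)F)c1>>Fc1cc(F)cc([C:3]2=[C:1](C(F)(F)F)[C:5]2(F)F)c1`.

The step drawn here, read from left to right, is an addition of a singlet carbene to an alkyne (a cyclopropene forms).

Partner A is `F[C:5]F`, which bears C5, and partner B is `Fc1cc(F)cc([C:3]#[C:1]C(F)(F)F)c1`, which bears C1 and C3. I read the drawing carefully. C5 carries two fluorines. C1 bears the trifluoromethyl group. C3 bears the aryl ring with its two fluorines. C5-C1 and C5-C3 form. The product holds a three-membered ring.

Now the barrier. The forecaster reasoned that the fluorine lone pairs would partly fill the empty p orbital of the carbene. It reasoned that this would make the carbene far less reactive than a bare one. The forecaster judged the alkyne to be electron-poor at both ends. An electrophilic carbene should face a noticeably steeper climb at such a pi bond than at a simple alkene. The forecaster thought the short triple bond would also hold its pi electrons tightly.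

Next, the two distances. The forecaster argued that attack at C1 would leave positive character on C3, where the aryl ring could delocalize it. Attack at C3 would put that character beside the trifluoromethyl group. The carbene should therefore sit closer to C1 than to C3 at the transition state.

Last, the position on the path. Two strong new bonds would replace one pi bond. The step should be strongly exothermic, and its transition state should come early.

I leave the expectations here and go to the calculation. The path has a single stage, and the saddle point carries a single imaginary frequency of 232i cm-1.

Before any energy, I fix the convention. Barriers are counted from the separated molecules; unless something else is named they are given in electronic energy, in the gas phase, at ωB97M-V/def2-TZVP//B3LYP-D3(BJ)/def2-SVP.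

How high is the climb? The calculation gives a barrier in electronic energy above the separated molecules at ωB97M-V/def2-TZVP//B3LYP-D3(BJ)/def2-SVP in the gas phase that comes to 5.8 kcal/mol. The blind forecast of 15.0 kcal/mol for the barrier in electronic energy above the separated molecules at ωB97M-V/def2-TZVP//B3LYP-D3(BJ)/def2-SVP in the gas phase came out 9.2 kcal/mol too high.

What about the whole step? It comes with a reaction energy in electronic energy between the separate, relaxed molecules of the two sides at ωB97M-V/def2-TZVP//B3LYP-D3(BJ)/def2-SVP in the gas phase that comes to -51.7 kcal/mol.

I split the saddle point into its two partners. The electronic distortion energy of partner A at B3LYP-D3(BJ)/def2-SVP in the gas phase, 0.2 kcal/mol, is smaller than that of partner B, 4.1 kcal/mol. Next in the ledger stands an electronic interaction energy of -4.3 kcal/mol between the two distorted partners at the transition state at B3LYP-D3(BJ)/def2-SVP in the gas phase.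

I check the frontier orbitals and commit to nothing beyond the gaps. The gap from the HOMO of partner A to the LUMO of partner B at B3LYP-D3(BJ)/def2-SVP, 6.1 eV, is larger than the gap from the HOMO of partner B to the LUMO of partner A at B3LYP-D3(BJ)/def2-SVP, 5.1 eV.

Now the geometry of the saddle point. The optimised structure has C5-C1 measuring 2.15 Å at the transition state. The forecast of 2.25 Å for C5-C1 came out 0.10 Å too long, which counts as a hit.

On the aryl side I find C5-C3 measuring 2.70 Å. The forecast of 2.65 Å for C5-C3 came out 0.05 Å too short, which counts as a hit.

The product end gives me the scale: C5-C1 measuring 1.45 Å at the product end of the path, beside C5-C3 measuring 1.46 Å.

Lengths are done. I turn to bond orders. The bond orders are of Wiberg's kind, in the IAO basis, at B3LYP-D3(BJ)/def2-SVP. At the saddle point I read a bond order of 0.27 for C5-C1 at the transition state, a bond order of 0.18 for C5-C3 and a bond order of 2.48 for C3-C1.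

I put those on a scale from start to finish. C5-C1 has made 26% of its change in bond order. Likewise, C5-C3 has made 18% of its change in bond order. On average the two forming bonds stand at 22% of their change in bond order. The two forming bonds show a synchronicity of 0.80 at the transition state.

One more look, at the motion across the saddle. Of the stretching of the two forming bonds in the imaginary mode, C5-C1 makes up 79%.

As to where the saddle point stands on the path, the blind forecast that the transition state would be early holds: the saddle point is early.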